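Bonds to account for in `C/[C:1]([N:3]=[N+:7]=[N-:8])=[N:4]\c1ccccc1F>>C[c:1]1[n:3][n:7][n:8][n:4]1-c1ccccc1F`: N4-N8 is the one new bond, formed between the imine nitrogen N4 and the terminal azide nitrogen N8, and nothing breaks outright. Other drawn bonds change character as well, as they become part of an aromatic ring: C1-N3, N4-C1, N3-N7 and N7-N8. The reactant is an open chain. C1 is its central carbon, and it carries a methyl group, the azide nitrogen N3 on a single bond, and N4 on a double bond. N4 in turn bears a phenyl ring with a fluorine on the ring carbon next to the one joined to N4. The azide runs N3, N7, N8, with the formal plus on N7 and the formal minus on N8. The product is a tetrazole, a five-membered ring of one carbon and four nitrogens. The step drawn here, read from left to right, is an azide-tetrazole ring closure.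

Note to self on how to walk round the product ring: C1, N3, N7, N8, N4, and back to C1. In the reactant those five atoms form the chain N4, C1, N3, N7, N8, and joining its two ends closes the ring. C1-N3 is drawn single in the reactant and gains double-bond character. N4-C1 is drawn double in the reactant and ends as a ring bond of the tetrazole. N3-N7 and N7-N8 are drawn double in the azide and also end as ring bonds, with N3-N7 single and N7-N8 still double in the Kekulé form. N7 and N8 carry formal charges in the reactant and none in the product. Groups at the reacting atoms, as drawn: the methyl group on C1 and the fluorophenyl group on N4, with the fluorine three bonds away from N4. N3, N7 and N8 bear no substituent. Both groups stay on their atoms in the product, where C1 and N4 are neighbouring ring atoms. No hydrogen moves and no atom leaves, so the product is an isomer of the reactant.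

How far a bond has come means the share that it has made of its change in Wiberg bond order between the path's two ends; energies are electronic, at B3LYP-D3(BJ)/def2-SVP, in the gas phase, counted from the minimum at the reactant end of the path. 14.4 kcal/mol up to the saddle point, -10.3 kcal/mol from end to end of the path. The saddle point has N4-N8 at 2.16 Å (bond order 0.33). 25%: so far the forming bond has come at the saddle point; over 382 steps of the class, computed alike, the median is 36%, and the middle eight tenths run from 23% to 39%: this step lies inside that span. Cut in two at their median reaction energy, +0.9 kcal/mol, these steps part so: the half with the lower reaction energies has its saddle points at a median of 25%, the other half at 38%: in this class the bonds have come less far at the saddle points of the steps with the lower reaction energies; this step is of the half with the lower reaction energies. Its class beside two others computed alike, in the order of their median reaction energies; each gives that median and the median of how far the bonds have come at the saddle points: a loss of carbon dioxide from a dioxazolone to an isocyanate (the Lossen type), 65 steps: -46.0 kcal/mol, 45%; a transfer of two hydrogens from formic acid to an imine, drawn as one step, 37 steps: -17.3 kcal/mol, 50%; this step's class, 382 steps: +0.9 kcal/mol, 36%. Within 13 points of the median of this step's class: there lie eight of ten or more of its steps, and so much a next step of the class has to allow for; less far the lower that next step's reaction energy. At the more reliable ωB97M-V/def2-TZVP the median reaction energy for this step's class would be about -5 kcal/mol in place of +0.9 kcal/mol, so over half of the steps counted for it are downhill, not uphill.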